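Notes to self on one step: `O=[N+](c1cc2c(cc1)n(n[c:2]2[O-:9])CCCCCN1CCCCC1)[O-].[CH2:1]([Br:8])C=C>>n1[c:2]([O:9][CH2:1]C=C)c2cc(ccc2n1CCCCCN1CCCCC1)[N+]([O-])=O.[Br-:8]`. As drawn, the step is a substitution of halide by an aryloxide.

The forecaster pictured a backside attack of O9 on C1 with bromide leaving in one step. Now the drawing itself. O9 carries the formal negative charge and is bonded to C2 of a five-membered ring that holds two adjacent nitrogens. That ring is fused to a benzene ring bearing a nitro group. A chain of five methylene units runs from a ring nitrogen to a piperidine nitrogen. In the allyl bromide, C1 bears Br8 and sits next to the vinyl group. Two bonds change as drawn: O9-C1 forms and C1-Br8 breaks.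

The forecaster argued that the charge on O9 should spread into the five-membered ring and that the nitro group should draw it further away. The forecaster reasoned that such a stabilized nucleophile should push the barrier up. The forecaster expected the primary allylic carbon and its vinyl neighbour to bring the barrier down. The forecaster judged bromide to be a good leaving group. The forecaster assumed that the remote chain would do little. The forecaster inferred a barrier from these opposing effects. The forecaster reasoned that the stabilized nucleophile should give a transition state with the carbon-bromine bond stretched and the forming carbon-oxygen bond above its final length.

Now to the calculation. The origin of both geometries and energies is a neural network potential, OrbMol v2. Barriers start from the partners' complex, in gas-phase free energy (low modes after Grimme, at 298 K and 1 atm), where nothing else is named.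

The step has a barrier that comes to 11.9 kcal/mol. The blind forecast of 13.0 kcal/mol for the barrier turned out 1.1 kcal/mol too high. The path began from one starting conformer.

Next, the geometry. Around C1, the atoms O9 and Br8 span an angle O9-C1-Br8 of 165° in the transition structure. The charges and the Wiberg bond orders were computed with GFN2-xTB. The three bonds at issue carry an O9-C1 bond order of 0.24 at the saddle, a C1-Br8 bond order of 0.49 and a C2-O9 bond order of 1.37.

On to the lengths, with the leaving side taken up here: C1-Br8 comes in at a C1-Br8 distance of 1.98 Å at the reactant end, against a C1-Br8 distance of 2.47 Å in the transition state. The forecast of 2.38 Å for C1-Br8 came out 0.09 Å too short.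

The forming bond shows an O9-C1 length of 1.46 Å in the path's last minimum, beside an O9-C1 separation of 2.11 Å at the transition state. The forecast of 2.02 Å for O9-C1 proved 0.09 Å too short. The potential mimics ωB97M-V with def2-TZVPD.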